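`C[BH-:9](C)[N+:7](c1ccccc1F)=[CH2:6]`

What does this step change, atom by atom, if I read only the two structures?

Start with the groups: two methyl groups and the hydrogen H9 sit on B9, and N7 bears a phenyl ring with a fluorine on the ring carbon next to the one bonded to N7. The reaction as drawn is `C[BH-:9](C)[N+:7](c1ccccc1F)=[CH2:6]>>C[B:9](C)[N:7](c1ccccc1F)[CH3:6]`. As drawn, from left to right, this step is a hydride shift from boron to carbon in the Lewis adduct of a borane and an imine. The step starts from the Lewis adduct of the borane and the imine, and the B-N bond stays; the saddle point and the path are computed here for that adduct alone, in the gas phase.

The left-hand molecule carries two formal charges, a minus on B9 and a plus on N7. Its C6 is a methylene end, with two hydrogens, joined to N7 by a double bond. The right-hand molecule is neutral, with no formal charge on any atom. There C6 stands as a methyl group with three hydrogens, the third being the former H9, and B9 has three bonds and no hydrogen. Reading across the arrow, H9-C6 is the new bond, B9-H9 is lost, and C6-N7 drops to a single bond. The hydrogen H9 is bonded to B9 on the left and to C6 on the right, and N7 stands between those two atoms.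

Energies, geometries and harmonic frequencies alike come from B3LYP-D3(BJ)/def2-SVP, gas phase; the class is one in which one molecule becomes another; the two reaction energies told here are taken between the reactant and the product, each at its lowest located minimum, as the product side's energy less the reactant side's. This step has an electronic reaction energy of -39.1 kcal/mol; with zero-point energy it stands at -38.0 kcal/mol: a correction of +1.1 kcal/mol. Zero-point energy is what vibrations hold even at absolute zero; as many molecules leave as entered, and what changes is how stiff the vibrations are. For the 14,077 computed steps of whatever class in which one molecule becomes another, the largest with 26 non-hydrogen atoms, 0.0 kcal/mol is the median correction, and from -0.9 kcal/mol to +1.8 kcal/mol lie four in five; for any such step of a class not counted here the electronic reaction energy stands as the estimate; margin 1.8 kcal/mol. In this class by itself 90 steps are counted: a median correction of +1.8 kcal/mol, with four in five from +1.1 kcal/mol to +2.8 kcal/mol; this step lies at the lower end of that range. On a further step of the class the estimate of the reaction energy with zero-point energy is its electronic reaction energy plus 1.8 kcal/mol, give or take 1.0 kcal/mol, as far as that range reaches from the median; the margins told here describe the correction's spread, not the reaction energy's accuracy. Worked on this step, the rule by the count of molecules keeps -39.1 kcal/mol; computed: -38.0 kcal/mol; 1.1 kcal/mol apart, inside the count's margin of 1.8 kcal/mol. With the class known, -39.1 kcal/mol plus 1.8 kcal/mol comes to -37.3 kcal/mol, which leaves 0.7 kcal/mol to the computed -38.0 kcal/mol, inside the class's margin of 1.0 kcal/mol; on this step the class's rule is the closer of the two.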